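`Clc1ccc([C:3]#[N+:8][S-:1])cc1.C[Se][CH:2]=[CH2:7]`

Look at C3-C7 and S1-C2, the two bonds that have to be made in `Clc1ccc([C:3]#[N+:8][S-:1])cc1.C[Se][CH:2]=[CH2:7]>>C[Se][C@H:2]1[S:1][N:8]=[C:3](c2ccc(Cl)cc2)[CH2:7]1`. As drawn, from left to right, this step is a 1,3-dipolar cycloaddition of a nitrile sulfide to an alkene. And what has to be broken? Nothing outright: C3-N8 is triple on the left and double on the right, and C7-C2 drops to a single bond. What is the left-hand molecule? It is the nitrile sulfide `[S-:1][N+:8]#[C:3]c1ccc(Cl)cc1`, a chain of C3, N8 and S1 with a formal plus charge on N8 and a formal minus charge on S1. C3 carries a benzene ring, and you find the chlorine para to C3 on that ring. Its partner is the alkene `[CH2:7]=[CH:2][Se]C`. C2 carries one hydrogen and a selenium atom, and that selenium carries a methyl group; C7 is the methylene end. What do you get? The product `C[Se][C@@H:2]1[CH2:7][C:3](c2ccc(Cl)cc2)=[N:8][S:1]1` has no formal charges, and its five-membered ring runs through S1, N8, C3, C7 and C2. C2 now has four different neighbours, namely selenium, hydrogen, S1 and C7, and the drawing gives it one configuration.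

All barriers rest on electronic energies from B3LYP-D3(BJ)/def2-SVP; the geometries are those optimised in the gas phase, and a solvent model enters by single-point energies on them; barriers are heights above the separated molecules. This step's barrier is 3.2 kcal/mol in the gas phase and 4.4 kcal/mol in a conductor-like polarizable continuum model of toluene; that makes a shift of +1.2 kcal/mol. Taking the 570 counted steps of the class together, the shifts centre on a median of +1.4 kcal/mol, with eight of ten inside +0.9 kcal/mol to +2.3 kcal/mol; this step is one of the counted; it lies within that span. For a further step that belongs to this class, add 1.4 kcal/mol to the value in the gas phase, and the result estimates that step's barrier in the conductor-like model of toluene; the margin that goes with the estimate is 0.9 kcal/mol, the farthest that the span runs from its median; the margin tells how well the one medium's barrier can stand in for the other's, nothing on the continuum model's accuracy; more than half of the median shift is margin here (0.9 kcal/mol of 1.4 kcal/mol): the direction carries to a further step, the size much less so. Carried out on this step, the rule gives 3.2 kcal/mol plus 1.4 kcal/mol, that is 4.6 kcal/mol, beside 4.4 kcal/mol computed in the conductor-like model of toluene, a distance of 0.2 kcal/mol, inside the margin; the barrier in the gas phase, left as it is, lies 1.2 kcal/mol from the value computed in the conductor-like model of toluene.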